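Two bonds change in `N(c1n[nH]c2C(C)([N:5](Cc12)Cc1c(F)c(F)ccc1)C)C(c1ccc(cc1)N1CCN(C)CC1)=O.[CH3:7][Br:9]>>CN1CCN(c2ccc(C(=O)Nc3n[nH]c4c3C[N@+:5](Cc3cccc(F)c3F)([CH3:7])C4(C)C)cc2)CC1.[Br-:9]`: N5-C7 forms and C7-Br9 breaks.

The change drawn is a halide displacement at carbon by a tertiary amine.

In the substrate, N5 is neutral and bonded to three carbons, and in the bromomethane C7 is the methyl carbon bonded to Br9. In the product, N5 bears four carbons and a formal positive charge, and Br9 stands alone as bromide. One saddle point lies between these two sides, and it can carry several numbers, all correct. How high is it? Which kind of energy is meant, and from which zero is the count made?

Here, the measure is gas-phase electronic energy, from the separate molecules, unless noted. OrbMol v2 (a neural network potential) produced both energies and geometries. What, then, is the bare figure? The substrate and the bromomethane face a 24.4 kcal/mol barrier above the separate molecules, in electronic energy. A single starting conformer lies behind the barrier.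

What becomes of that number when the bare electronic energy gives way to a thermal quantity? The next kind of energy on hand is free energy, with its low modes treated after Grimme. In that treatment, each vibration's entropy lies between that of a harmonic oscillator and that of a free rotor, the softer the vibration the closer to the rotor, while zero-point energy and enthalpy stay harmonic. The barrier measured from the separate molecules rises by 14.9 kcal/mol as free energy (298 K, 1 atm, low modes after Grimme) is used instead of electronic energy. That gives the step a 39.3 kcal/mol barrier above the separated molecules, in free energy.

Does the count have to begin with the molecules apart? The substrate and the bromomethane can also be taken as one bound pair, and this minimum is a second zero. The bound pair faces a 29.8 kcal/mol barrier above the partners' complex, in electronic energy. The electronic barrier is 5.4 kcal/mol higher from the two partners' complex than from the isolated molecules. The same pair also carries a 33.6 kcal/mol barrier above the complex of both partners, in free energy. The potential stands in for ωB97M-V in def2-TZVPD.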